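Can you walk me through this step, bond by bond: `CC[C+:8]([CH:4]=[CH2:7])[C:5](OC)=[CH2:3]>>CC[C:8]1=[C:5](OC)[CH2:3][CH2:7][CH+:4]1`?

Start with the bonds. C7-C3 forms, and it is the one new bond: it joins the two methylene ends of the chain. C7-C4 drops to a single bond. C5-C3 drops to a single bond as well, and C5-C8 rises to a double bond. As drawn, no bond breaks.

Now look at what sits on the reacting atoms. C5 bears a methoxy group and C8 bears an ethyl group. The formal positive charge stands on C8 on the left and on C4 on the right. The product holds a five-membered ring.

As drawn, from left to right, this step is a 4 pi electrocyclic ring closure of a pentadienyl cation.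

One convention for what comes next: bond orders are Wiberg bond orders in the IAO basis and charges are IAO charges, at B3LYP-D3(BJ)/def2-SVP. Several questions are now open. How close have C7 and C3 come at the saddle point? How far have the neighbouring bonds moved by then? How high is the climb, and where does the step end?

Take the new bond. The optimised saddle point has a C7-C3 distance of 2.44 Å at the transition state and a bond order of 0.32 for C7-C3. C7-C3 has made 24% of its change in bond order. Its neighbours in the chain show a bond order of 1.49 for C7-C4, a bond order of 1.43 for C5-C3 and a bond order of 1.42 for C4-C8. For comparison, the ring in the product has a C7-C3 distance of 1.54 Å at the product end of the path. As for the place on the path, the saddle point is early, and the path runs in one stage.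

Now the energy. Energies are given in electronic energy at ωB97M-V/def2-TZVP//B3LYP-D3(BJ)/def2-SVP in the gas phase, unless something else is named, and a barrier is counted from the reactant at its lowest located minimum. With the saddle point and the minima on both sides kept as optimised at B3LYP-D3(BJ)/def2-SVP, the barrier in electronic energy above the reactant at its lowest located minimum in the gas phase comes to 4.7 kcal/mol at B3LYP-D3(BJ)/def2-SVP, 4.6 kcal/mol at M06-2X/def2-TZVP, 2.4 kcal/mol at PBE0-D3(BJ)/def2-TZVP, 3.8 kcal/mol at ωB97X-D/def2-TZVP and 3.1 kcal/mol at ωB97M-V/def2-TZVP. The step ends at a reaction energy of -45.2 kcal/mol in electronic energy between the separate, relaxed molecules of the two sides at ωB97M-V/def2-TZVP//B3LYP-D3(BJ)/def2-SVP in the gas phase.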